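The question is which bonds change in `CCC(=O)[C:3](/[CH:8]=[N:4]/C)=[CH:2]/[O:1][SiH:9](C)C>>CCC(=O)/[C:3](=[CH:8]/[N:4](C)[SiH:9](C)C)[CH:2]=[O:1]`, what barrier this step has in two kinds of calculation, and what that gives for a next step of its class. N4-Si9 forms and O1-Si9 breaks. The step drawn here, read from left to right, is a 1,5-shift of a silyl group from oxygen to nitrogen.

The reactant is an open-chain molecule with no ring. C3 is an alkene carbon with three carbon neighbours: C2, across the double bond; C8; and the carbonyl carbon of a propanoyl group, which stands outside the list of changing bonds. C2 bears one hydrogen and O1, and O1 bears the silyl group, which makes this end a silyl enol ether. Si9 carries one hydrogen and two methyl groups, and all three stay on it through the step. C8 bears one hydrogen and is the carbon of an imine, joined by its double bond to N4, and N4 carries a methyl group. The chain that links the two heteroatoms runs O1, C2, C3, C8, N4, and Si9 passes from one end of that chain to the other.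

In the same step, C2-O1 and C3-C8 rise to double bonds, N4-C8 drops to a single bond, and C3-C2 drops to a single bond. New in the product is an aldehyde group, with C2 bearing its hydrogen and the doubly bonded O1. Also new is a silylated amine nitrogen: N4 bears C8, its methyl group and Si9, and C8 is now an alkene carbon.

Counted from the reactant at its lowest located minimum: electronic energies, gas phase, geometries from B3LYP-D3(BJ)/def2-SVP throughout. The barrier of this step: 2.5 kcal/mol at M06-2X/def2-TZVP; 2.0 kcal/mol at ωB97M-V/def2-TZVP; the move, -0.5 kcal/mol. Eight of ten of the 37 steps of its class computed alike show a move between -1.9 kcal/mol and -0.7 kcal/mol, with a median of -1.3 kcal/mol: this step lies over the upper end of that span. A next step of this class computed alike: its barrier at M06-2X/def2-TZVP plus the class's median, give or take 0.6 kcal/mol, is what to expect at ωB97M-V/def2-TZVP: it held in eight of ten or more of these steps. Held against this step: the sum, 1.2 kcal/mol, lies 0.8 kcal/mol from the barrier at ωB97M-V/def2-TZVP, 2.0 kcal/mol: outside the allowance.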